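Let us put the drawing on the board: `C[Si](C)(C)[C-:2]([CH:7]=[CH2:5])[N+:9]#[C:1]C>>C[Si](C)(C)[C:2]1=[CH:7][CH2:5][C:1](C)=[N:9]1`. The one bond that has to be made is C1-C5, joining the methylene end of the vinyl group to the carbon at the far end of the triple bond from nitrogen. Nothing is drawn as breaking outright. What we have instead is a reshuffling of bonds along the chain: C7-C5 drops to a single bond, C2-C7 rises to a double bond, and C1-N9 goes from triple to double in the drawing. As drawn, from left to right, this step is a 1,5-electrocyclisation of a C-vinyl nitrile ylide.

Now the neighbours of the reacting atoms. C2 carries the trimethylsilyl group and the formal negative charge, N9 carries the formal positive charge, and C1 carries a methyl group. The product is a ring of five atoms, four carbons and one nitrogen.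

That leaves us with several open questions. How long is the new bond at the saddle point, and how far has it come? What has happened meanwhile to the bonds around it? Do the two ends of the new bond change their charges? And how high is the climb?

A word on conventions: bond orders are Wiberg bond orders in the IAO basis and charges are IAO charges, at B3LYP-D3(BJ)/def2-SVP.

Take the new bond. The optimised structure has C1-C5 at 2.41 Å at the transition state, and the ring at the end of the path has C1-C5 at 1.51 Å at the product end of the path. The bond order there is a bond order of 0.33 for C1-C5 at the transition state, and C1-C5 stands at 26% of its change in bond order.

Next, the chain around it. Along the carbon backbone we find a bond order of 1.57 for C7-C5 and a bond order of 1.34 for C2-C7. On the nitrogen side the calculation has a bond order of 1.98 for C1-N9 and a bond order of 1.33 for C2-N9.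

Where does this put us between reactant and product? This is an early transition state, and the path has a single stage.

Let us look at the two ends of the new bond. At the ring-closing carbon of the nitrogen side we go from a charge of -0.03 e on C1 at the reactant end of the path to a charge of 0.06 e on C1 at the transition state. The methylene end goes from a charge of -0.32 e on C5 at the reactant end of the path to a charge of -0.34 e on C5 at the transition state.

Now for the energies. What follows is electronic energy at ωB97M-V/def2-TZVP on geometries from B3LYP-D3(BJ)/def2-SVP in the gas phase wherever nothing else is named, with each barrier counted from the minimum at the reactant end of the path. For the climb to this saddle point we are looking at a barrier in electronic energy above the minimum at the reactant end of the path at ωB97M-V/def2-TZVP//B3LYP-D3(BJ)/def2-SVP in the gas phase that comes to 11.1 kcal/mol. And where does the step end? The closed ring comes with a reaction energy in electronic energy between the minima at the two ends of the path at ωB97M-V/def2-TZVP//B3LYP-D3(BJ)/def2-SVP in the gas phase that comes to -49.2 kcal/mol.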